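Notes to self, drawing first. On the imine `C/[N:3]=[CH:6]/CC(F)(F)F`, N3 carries a methyl group, and C6 carries one hydrogen and a methylene group, which in turn carries a trifluoromethyl group. The partner is `[BH3-:5][NH3+:9]`: B5 and N9 joined by a single bond with three hydrogens on each, B5 formally negative and N9 formally positive. The full step with labels: `[BH3-:5][NH3+:9].C/[N:3]=[CH:6]/CC(F)(F)F>>[BH2:5][NH2:9].C[NH:3][CH2:6]CC(F)(F)F`. The step drawn here, read from left to right, is a transfer of two hydrogens from an amine borane to an imine. Two hydrogens are named here after the atoms they start on: H9 on N9 and H5 on B5. H9-N9 breaks and H9-N3 forms, linking the two nitrogens through H9. B5-H5 breaks and H5-C6 forms, handing H5 from boron to the imine carbon. C6-N3 drops to a single bond. New on the right-hand side: in `C[NH:3][CH2:6]CC(F)(F)F`, N3 bears the former H9 and C6 bears the former H5 as its second hydrogen; in `[BH2:5][NH2:9]`, B5 and N9 bear two hydrogens each and neither has a formal charge. The two barriers told here count from the separated molecules; in this class two molecules meet at the saddle point; all at B3LYP-D3(BJ)/def2-SVP in the gas phase, the geometries and harmonic frequencies too. Vibrations keep half a quantum each even at absolute zero: the zero-point energy; its change on the way to the saddle point goes into the barrier. This step shows 5.2 kcal/mol as electronic barrier and 3.9 kcal/mol with zero-point energy, hence a correction of -1.3 kcal/mol. With 113 of the class's steps counted the median correction is -1.4 kcal/mol; four in five range from -1.9 kcal/mol to -0.8 kcal/mol; the step told here lies inside that range. Once 1.4 kcal/mol was taken off, the electronic barrier came within the margin, 0.6 kcal/mol, of the barrier with zero-point energy in at least four of five counted steps; estimate a further step likewise. Applied here the rule yields 3.8 kcal/mol, the calculation 3.9 kcal/mol; that leaves 0.1 kcal/mol, which is inside the margin. With the geometries unchanged, a better level, ωB97M-V/def2-TZVP, gives this step an electronic barrier of 13.1 kcal/mol.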